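Question: for the step `C/[CH:2]=[CH:9]\O.C[CH2:1][C:5](=O)O>>C[CH:2]([CH:9](O)[C:5](=O)O)[CH2:1]C`, how high is the barrier and what does the transition state look like?

On seeing the structures, the forecaster pictured a four-center rearrangement in one motion. It expected a ring built from C1, C2, C9 and C5 at the saddle point. Partner A is `C[CH2:1][C:5](=O)O`, which bears C1 and C5, and partner B is `C/[CH:2]=[CH:9]\O`, which bears C2 and C9. As drawn, C1-C5 breaks, C1-C2 and C5-C9 form, and C9-C2 drops to a single bond. C1 is the methylene carbon and C5 the carboxyl carbon of partner A, while C9 carries the hydroxyl group and C2 the methyl group of partner B.

The forecaster judged this transfer of an alkyl group to be forbidden in the orbital sense. It reasoned that C1 would be a simple alkyl carbon with no stabilising group. It also argued that the polarities should be mismatched, because electrophilic C5 would be attacked at C9, the electron-poorer end of the enol. The forecaster thought that the hydroxyl on C9, the carboxyl on C5 and the methyl on C2 could help a little, and that none of them could rescue a thermally forbidden shift. The forecaster concluded that the barrier should lie in the range of concerted transfers of single bonds across an alkene.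

For the position of the saddle point, the forecaster reasoned that the step should be exothermic, since it would turn an enol into a saturated alcohol. It expected this to pull the transition state toward the reactant side. The forecaster argued that a four-center process with a heavy alkyl group in flight should still be tight and symmetric, and that the transition state should therefore be central. It expected C1-C2 to be long at that point and C1-C5 to be already stretched.

The answer now goes to the calculation. Its saddle point has a single imaginary frequency of 873i cm-1. Of the stretching of the three forming and breaking bonds in the imaginary mode, C1-C5 makes up 61%. For the energies, unless something else is named, an energy here is an electronic energy at ωB97M-V/def2-TZVP on geometries from B3LYP-D3(BJ)/def2-SVP in the gas phase, and a barrier is counted from the separated molecules. Split into distortion and interaction, the 75.6 kcal/mol of electronic energy to distort partner A, the 21.5 kcal/mol of electronic energy to distort partner B and the electronic interaction energy of -18.2 kcal/mol between them add up to the barrier of 78.9 kcal/mol in electronic energy above the separated molecules at B3LYP-D3(BJ)/def2-SVP in the gas phase. Of the two partners, the electronic distortion energy of partner B at B3LYP-D3(BJ)/def2-SVP in the gas phase, 21.5 kcal/mol, is smaller than that of partner A, 75.6 kcal/mol. For the height of the climb, the calculation gives an 81.1 kcal/mol barrier in electronic energy above the separated molecules at ωB97M-V/def2-TZVP//B3LYP-D3(BJ)/def2-SVP in the gas phase. The blind forecast of 65.0 kcal/mol for the barrier in electronic energy above the separated molecules at ωB97M-V/def2-TZVP//B3LYP-D3(BJ)/def2-SVP in the gas phase came out 16.1 kcal/mol too low.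

Next come the lengths, beginning with the bond that breaks. The path opens with C1-C5 at 1.51 Å at the reactant end of the path and reaches C1-C5 at 1.86 Å at the transition state. The forecast of 2.10 Å for C1-C5 came out 0.24 Å too long.

The new bond to C2 comes to C1-C2 at 1.54 Å at the product end of the path, and the optimised saddle point has C1-C2 at 2.33 Å at the transition state. The forecast of 2.20 Å for C1-C2 came out 0.13 Å too short, which counts as a hit.

The other new bond stands at C5-C9 at 1.62 Å and ends at C5-C9 at 1.52 Å at the product end of the path.

For how far the bonds have come, by bond order is meant the Wiberg bond order in the IAO basis, by charge the IAO charge, at B3LYP-D3(BJ)/def2-SVP. The saddle point carries a bond order of 0.24 for C1-C2 at the transition state, a bond order of 0.73 for C5-C9 and a bond order of 0.59 for C1-C5. What was drawn as the double bond of partner B has a bond order of 1.10 for C9-C2. Charge passes between the partners: partner A has taken up 0.36 e of charge at the transition state, and partner B has given up 0.36 e of charge at the transition state. On the atom C2 the path shows C2 with a charge of -0.21 e at the reactant end of the path and then C2 with a charge of 0.09 e at the transition state.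

In terms of progress, C5-C9 has made 77% of its change in bond order, and C1-C2 has made 24% of its change in bond order. In the same structure, C1-C5 has made 40% of its change in bond order. C5-C9 is further along than C1-C2 at the transition state, and at the transition state, C5-C9 is further along than C1-C5. The saddle point is thus less symmetric than the forecaster expected. Along the path the bonds change in one stage, and along the path C5-C9 changes before C1-C2. The three forming and breaking bonds have made 47% of their change in bond order on average at the transition state, with a synchronicity of 0.68 at the transition state. On where the saddle point stands along the path, the blind forecast that the transition state would be central holds: the saddle point is central.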